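Hydrogens and a single side chain are what sit on the reacting atoms of `[CH:8]#[N+:4][CH2-:3].C1COC(C[C:7]#[CH:9])O1>>C1COC(C[C:7]2=[CH:9][CH2:3][N:4]=[CH:8]2)O1`. As drawn, from left to right, this step is a 1,3-dipolar cycloaddition of a nitrile ylide to an alkyne. In the ylide, C8 carries one hydrogen and a triple bond to N4, which has the formal positive charge, and C3 is a methylene end with the formal negative charge, joined to N4 by a single bond. The alkyne is terminal. C9 carries one hydrogen, and C7 carries a methylene group that links it to the acetal carbon of a dioxolane ring. Two bonds form: C8-C7 and C3-C9. C8 pairs with the substituted alkyne carbon, C3 with the one that bears hydrogen. New in the product is a five-membered ring of C7, C9, C3, N4 and C8, free of formal charges, in which C7-C9 is a double bond, a carbon-nitrogen double bond stands at C8, and C7 bears the side chain. Electronic energies in the gas phase, barriers from the separated molecules; both levels on geometries from B3LYP-D3(BJ)/def2-SVP. At B3LYP-D3(BJ)/def2-SVP this step's barrier is 7.8 kcal/mol, at ωB97M-V/def2-TZVP 9.6 kcal/mol: a move by +1.8 kcal/mol. Over 143 steps of the class, computed alike, that change has a median of +2.8 kcal/mol; its middle eight tenths run from +2.2 kcal/mol to +3.5 kcal/mol: this step lies under the lower end of that span. The barrier at ωB97M-V/def2-TZVP of a next step computed alike is estimated by its barrier at B3LYP-D3(BJ)/def2-SVP with the class's median added, give or take 0.7 kcal/mol: the sum lay that near in eight of ten or more of the steps counted. This step's own barriers, 7.8 kcal/mol at B3LYP-D3(BJ)/def2-SVP and 9.6 kcal/mol at ωB97M-V/def2-TZVP, differ by 1.8 kcal/mol; adding the median gives 10.6 kcal/mol and leaves 1.0 kcal/mol: outside the allowance. This step is one of the 143 steps counted.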